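`CC(C)(Br)[C:9]#[CH:6].C[BH:1]C>>CC(C)(Br)[C:9](=[CH2:6])[B:1](C)C`

`CC(C)(C1CC1)[C:9]#[CH:6].C[BH:1]C>>CC(C)(C1CC1)[C:9](=[CH2:6])[B:1](C)C`

Taken from left to right as drawn, the one reaction is a hydroboration of an alkyne by a free monomeric borane, boron and hydrogen adding to one side over four centres and so is the other.

One group separates the two reactions: the bromo member carries a bromine atom where the cyclopropyl member carries a cyclopropyl ring, bonded through one of its ring carbons. On the left-hand side of each reaction stand two molecules. One is a terminal alkyne, with C9 triple-bonded to C6 and a hydrogen on C6; C9 bears a saturated carbon that holds two methyl groups and the changed group. The other is dimethylborane, in which B1 bears two methyl groups and H1. On the right-hand side of each reaction stands one molecule, an alkene. Two bonds are new there, C9-B1 and C6-H1, and one is lost, B1-H1. C9-C6 drops to a double bond. C6 is now a methylene end, holding the former H1 and its original hydrogen, and C9 bears B1 with its two methyl groups. The changed group stands on none of the atoms C9, C6, B1 and H1. On the left-hand side and on the right-hand side alike, it is bonded to the saturated carbon next to C9, with that carbon between it and C9.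

Reaction energies are ranked with their signs, the more negative being the lower, and not ranked at 1.0 kcal/mol or less apart; the structures of reactants and products were optimised once, in the gas phase, and both media use them; a reaction energy is, for both members, the difference between the separate, relaxed molecules of the two sides, left-hand side subtracted from right-hand side; neither the kind of energy nor the level changes: each number is an electronic reaction energy at B3LYP-D3(BJ)/def2-SVP.

The bromo member has a reaction energy of -52.6 kcal/mol in the gas phase, the cyclopropyl member one of -46.5 kcal/mol: a difference of 6.1 kcal/mol, and the bromo member lies lower.

In a conductor-like polarizable continuum model of acetonitrile, -50.6 kcal/mol is computed as the reaction energy of the bromo member, -44.7 kcal/mol as that of the cyclopropyl member: a difference of 5.9 kcal/mol, and the bromo member lies lower.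

The difference, the cyclopropyl member's reaction energy less the bromo member's, is itself a reaction energy: that of a formal exchange, the cyclopropyl member's reaction run forwards and the bromo member's run backwards.

From the gas phase to the conductor-like model of acetonitrile, +2.0 kcal/mol is the shift of the bromo member's reaction energy and +1.8 kcal/mol that of the cyclopropyl member's: the difference goes from +6.1 kcal/mol to +5.9 kcal/mol, a change of 0.2 kcal/mol.

For this class the count runs over 75 pairs, which draw on 50 reactions: one reaction energy shifts by 2.0 kcal/mol and a pair's difference by 0.2 kcal/mol (median sizes); in eight pairs out of ten the difference changes by 0.5 kcal/mol at most; a lower member can be named in the gas phase in 50 pairs: in the conductor-like model of acetonitrile the same member is lower in 48, the other in none, and the call is too close in 2; that count includes this pair.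

On a further pair from this class, the difference in the gas phase is kept as the estimate in the conductor-like model of acetonitrile, with 0.5 kcal/mol either way covering eight cases out of ten; in 48 of the 50 ranked pairs the lower member stays the same; the 0.2 kcal/mol of a difference compares with 2.0 kcal/mol for a reaction energy on its own: at least double; the accuracy of the continuum model is not what these counts test.

For this pair the rule is off by 0.2 kcal/mol, a miss within the 0.5 kcal/mol that covers eight pairs in ten; in the gas phase as in the conductor-like model of acetonitrile, the lower reaction energy belongs to the bromo member.

How often such an estimate holds was counted on some computed cases of the class; for further cases it may hold less often.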